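Start with what sits on the reacting atoms, read straight off the drawing: `CC(=O)[C:7]#[N+:9][O-:8].CO/[CH:4]=[CH:6]\C>>CO[C@H:4]1[O:8][N:9]=[C:7](C(C)=O)[C@H:6]1C`. As drawn, from left to right, this step is a 1,3-dipolar cycloaddition of a nitrile oxide to an alkene.

In the left-hand molecule, C7 carries an acetyl group, attached through its carbonyl carbon, and a triple bond to N9. N9 has a formal plus charge, and O8, at the end of the chain, has a formal minus charge. The right-hand molecule is a methoxypropene. C4 carries a methoxy group and one hydrogen, C6 carries a methyl group and one hydrogen, and the two carbons share a double bond. As drawn, the methoxy and methyl groups stand on the same side of that double bond. The acetyl, methoxy and methyl groups all stay attached to their carbons throughout the step.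

Two bonds form. C7-C6 joins the carbon end of the chain to the alkene carbon with the methyl group, and O8-C4 joins the oxygen end to the alkene carbon with the methoxy group. C6-C4 drops to a single bond, and the triple bond C7-N9 becomes a double bond. N9-O8 is drawn as a single bond on both sides of the arrow. At the saddle point, C7, N9, O8, C4 and C6 form a ring of five atoms.

What is new in the product `CO[C@H:4]1[O:8][N:9]=[C:7](C(C)=O)[C@H:6]1C` is an uncharged ring of five atoms, with oxygen and nitrogen as neighbours. It has two stereocentres, C4 and C6, and C4 now holds both the methoxy oxygen and O8.

Gas phase, electronic energies, barriers from the complex of the two partners; the geometries come from B3LYP-D3(BJ)/def2-SVP. The two molecules first bind to a complex that lies 6.1 kcal/mol below them at B3LYP-D3(BJ)/def2-SVP; from the separated molecules the saddle point stands at 1.3 kcal/mol: the barriers here count from the complex, where the climb starts. Keep basis-set superposition in mind: with a double-zeta basis, partners that sit close use each other's basis functions, so the complex and the saddle point both come out a few kcal/mol too low relative to the separated molecules. This step's barrier is 7.4 kcal/mol at B3LYP-D3(BJ)/def2-SVP and 7.7 kcal/mol at B3LYP-D3(BJ)/def2-TZVP: it moves by +0.3 kcal/mol. In its class, 1,474 steps computed alike, the same change comes to +0.7 kcal/mol in the median and to between +0.1 kcal/mol and +1.2 kcal/mol in eight of ten: this step lies inside that span. Add the class's median to a barrier at B3LYP-D3(BJ)/def2-SVP: in eight of ten or more of these steps the sum lay within 0.6 kcal/mol of the barrier at B3LYP-D3(BJ)/def2-TZVP; on a next step of the class allow for as much. On this step itself 7.4 kcal/mol with the median added gives 8.1 kcal/mol, 0.4 kcal/mol from the 7.7 kcal/mol at B3LYP-D3(BJ)/def2-TZVP: within that allowance; with nothing added the two barriers lie 0.3 kcal/mol apart; this step is one of the 1,474 steps counted.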